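`[Pd+:6]<-1<-2(<-[P:5](C(C)C)(C(C)C)CC[P:1]2(C(C)C)C(C)C)(<-[CH2:4]=[CH:2]1C#N)[c:3]1ccc([C@@H]2N=C3N=CN=C(N)N3N2)c(c1)F>>[Pd+:6]1<-2<-3(<-[cH]4[c:3]2(cc(c(c4)[C@@H]2N=C4N(C(N)=NC=N4)N2)F)[CH2:4][C@@H:2]1C#N)<-[P:1](C(C)C)(C(C)C)CC[P:5]3(C(C)C)C(C)C`
I start at the amino group on the fused ring pair, rich in nitrogen. A stereocentre carbon joins that pair to a benzene ring, and fluorine sits beside the link. From that ring I walk on to C3, and C3 is bonded to Pd6. Arrows in the drawing mark atoms through which ligands lend electrons to the metal, and arrows from neighbouring carbons stand for one side-on hold. Behind both geometries and energies stands OrbMol v2, a neural network potential. At the start Pd6 carries bis(diisopropylphosphino)ethane. The alkene C2-C4 also sits on Pd6, and C2 carries a nitrile. The whole bears a single positive charge, with no counterion. What happens here is the shift of an aryl carbon from cationic palladium to a bound alkene. As drawn, C3-C4 forms, Pd6-C4 breaks and Pd6-C3 loosens.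

The drawing leaves me with questions. Which atom stands across the metal from which? At the start C3 stands across Pd6 from P1, at the end C2 from P5, and no rearranged form was calculated. How does the alkene lie at the start? At the start the alkene already lies near the plane of the other ligands, and the cost of turning it from an upright form is not counted. How far must C3 travel to meet C4? In the reactant form C3-C4 is 2.62 Å, at the saddle point 2.05 Å, in the product form 1.51 Å. Does Pd6 keep its hold on C3 on the way up? Pd6-C3 runs from 2.06 Å in the reactant form to 2.15 Å at the saddle. And its hold on C4? Pd6-C4 goes from 2.35 Å in the reactant form to 2.32 Å at the saddle point and to 2.89 Å in the product form. Does C2 take up the metal? Pd6-C2 is 2.14 Å at the transition state and 2.11 Å in the product form. Where does the ring finish? The ring that moved stays on Pd6 at the end, side-on through C3 and its neighbour. What becomes of the alkene bond? C2-C4 moves from 1.36 Å in the reactant form to 1.42 Å in the transition state and to 1.54 Å in the product form. How do P1 and P5 answer? Pd6-P1 is 2.39 Å in the reactant form, 2.32 Å in the transition structure and 2.23 Å in the product form. Pd6-P5 is 2.29 Å in the reactant form, 2.33 Å in the transition structure and 2.35 Å in the product form.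

OrbMol v2 aims to copy ωB97M-V/def2-TZVPD; a small network trained at that level on similar steps corrected its electronic energies. Now, how tall is the climb, and how deep is the far side? The measure is gas-phase electronic energy, from the starting form, where nothing else is named. The step asks a 5.6 kcal/mol barrier in electronic energy. The barrier comes from one starting conformer. I also note 6.2 kcal/mol as the free energy of activation at 298 K and one atmosphere (low modes after Grimme). Thermal terms come from the potential without the correction. The second minimum sits 30.7 kcal/mol below the first in electronic energy. In free energy at 298 K the end lies at -29.0 kcal/mol against the start. The product form then faces a barrier of 36.3 kcal/mol in electronic energy for the way back. Only this step of the cycle was calculated.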